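Which bonds have to be made and broken in `COC(=O)C[C@:3]12O[C@H:8]([CH:2]=[CH:9]1)[C:1](C(F)(F)F)=[C:6]2C(F)(F)F>>COC(=O)C[c:3]1o[cH:8][c:1](C(F)(F)F)[c:6]1C(F)(F)F.[CH:9]#[CH:2]`, and how high is the barrier to that change?

As drawn, from left to right, this step is a retro-Diels-Alder loss of an alkyne from a 7-oxanorbornadiene to a furan.

C3-C9 and C8-C2 are the two bonds that break. Atoms that start apart stay apart, so no bond forms between them, and every other change is a change of order between atoms that remain joined.

The reactant is a bicycle with two bridgehead carbons, C3 and C8. Three bridges join them: one oxygen atom, the pair C9 and C2, and the pair C6 and C1. C9 is attached to C3 and C2 to C8, while C6 is attached to C3 and C1 to C8. The drawn double bonds are C2-C9 and C6-C1. The six-membered carbocycle of the bicycle runs through all six of these carbons, and the oxygen bridge spans it.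

The substituents differ from atom to atom. Bridgehead C3 carries a methylene group that leads to a methyl ester, and bridgehead C8 carries one hydrogen. C9 and C2 each carry one hydrogen, and C1 and C6 each carry a trifluoromethyl group.

With C3-C9 and C8-C2 gone, the pair C9 and C2 becomes acetylene: C2-C9 rises to a triple bond, and each carbon keeps its hydrogen. The five-membered ring of C3, the oxygen, C8, C1 and C6 remains as the furan. In that ring, C3-C6 and C1-C8 rise to double bonds and C6-C1 drops to a single bond. The ester side chain stays on C3, the hydrogen on C8, and the trifluoromethyl groups on C1 and C6.

Counted from the reactant at its lowest located minimum; in this class one molecule passes through the saddle point; all at B3LYP-D3(BJ)/def2-SVP in the gas phase, the geometries and harmonic frequencies too.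

Added here is the change in zero-point energy, the energy that a molecule's vibrations keep even at absolute zero.

This reaction's barrier: 36.2 kcal/mol in electronic energy, 32.9 kcal/mol with zero-point energy; the correction is -3.3 kcal/mol.

Over 196 counted reactions of the class: a median of -2.9 kcal/mol, -3.4 kcal/mol to -2.3 kcal/mol for four in five.

Taking 2.9 kcal/mol off the electronic barrier of each of these reactions gave the one with zero-point energy to within 0.6 kcal/mol in at least four cases in five: the margin to keep.

Here: 36.2 kcal/mol less 2.9 kcal/mol leaves 33.3 kcal/mol, against 32.9 kcal/mol computed: 0.4 kcal/mol apart, inside the margin.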